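Let us begin with what the board shows. In `[CH2:5]=[S+:2][O-:7]` the methylene end C5 is bonded to a positively charged sulfur, S2, and S2 also holds the negatively charged oxygen O7. In `C/[CH:1]=[CH:3]\c1cccnc1` the double bond C1-C3 is drawn cis, with a methyl group on C1 and a pyridine ring on C3. The two ends of the alkene differ, and the two ends of the sulfur partner differ as well. That leaves us two ways of pairing them.

Take the pairing in `[CH2:5]=[S+:2][O-:7].C/[CH:1]=[CH:3]\c1cccnc1>>C[C@@H:1]1[CH2:5][S:2][O:7][C@@H:3]1c1cccnc1`. Here C5-C1 and O7-C3 form, and we call these the methyl-bearing carbon at carbon paths. Now take the reverse pairing in `[CH2:5]=[S+:2][O-:7].C/[CH:1]=[CH:3]\c1cccnc1>>C[C@H:1]1[O:7][S:2][CH2:5][C@H:3]1c1cccnc1`. Here C5-C3 and O7-C1 form, and these are the methyl-bearing carbon at oxygen paths. In both pairings C5-S2 and C1-C3 drop to single bonds, and a five-membered ring closes with sulfur and oxygen side by side. Each pairing comes in two shapes, endo and exo, and that makes four paths for us to follow.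

From the structures one would expect the pyridine ring on C3 to delocalise developing charge. The forecaster reasoned that O7 should pair with C3 and C5 with C1. The reversed pairing would lose that conjugative help and should lie clearly higher. The forecaster thought that methyl and pyridine groups forced endo together would pay a price near the sulfur. The forecaster expected that exo would lie below endo within each pairing. The forecaster judged that the pairing would count for more than the shape. The expected sequence would start with the exo and then the endo at-carbon path, and the exo and then the endo at-oxygen path would come next.

Barriers are counted from the separated molecules; unless something else is named they are given in electronic energy, in the gas phase, at ωB97M-V/def2-TZVP//B3LYP-D3(BJ)/def2-SVP. The blind forecast that the barriers would rise in the order the exo methyl-bearing carbon at carbon path, the endo methyl-bearing carbon at carbon path, the exo methyl-bearing carbon at oxygen path and the endo methyl-bearing carbon at oxygen path does not hold: in rising order of the barrier in electronic energy above the separated molecules at ωB97M-V/def2-TZVP//B3LYP-D3(BJ)/def2-SVP in the gas phase: the endo methyl-bearing carbon at oxygen path, 19.9 kcal/mol, and the endo methyl-bearing carbon at carbon path, 20.0 kcal/mol, and the exo methyl-bearing carbon at oxygen path, 20.3 kcal/mol, about the same; the exo methyl-bearing carbon at carbon path, 21.6 kcal/mol.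

Now let us walk up to the four transition states and look at the bonds being made. Bond orders are Wiberg bond orders in the IAO basis, at B3LYP-D3(BJ)/def2-SVP. We start with the endo shape of the carbon pairing. Its saddle point shows lengths of 2.12 Å for C5-C1 and 2.46 Å for O7-C3 at the transition state of the endo methyl-bearing carbon at carbon path, and the calculation has a synchronicity of 0.65 at the transition state of the endo methyl-bearing carbon at carbon path. The two forming bonds have made 32% of their change in bond order on average at the transition state of the endo methyl-bearing carbon at carbon path. C5-C1 is further along than O7-C3 at the transition state of the endo methyl-bearing carbon at carbon path.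

Beside it on the board we write the exo shape, with lengths of 2.12 Å for C5-C1 and 2.42 Å for O7-C3 at the transition state of the exo methyl-bearing carbon at carbon path and a synchronicity of 0.70 at the transition state of the exo methyl-bearing carbon at carbon path. The two forming bonds have made 33% of their change in bond order on average at the transition state of the exo methyl-bearing carbon at carbon path. C5-C1 is further along than O7-C3 at the transition state of the exo methyl-bearing carbon at carbon path.

Turning to the other pairing, we write up lengths of 2.22 Å for C5-C3 and 2.16 Å for O7-C1 at the transition state of the exo methyl-bearing carbon at oxygen path and a synchronicity of 0.94 at the transition state of the exo methyl-bearing carbon at oxygen path. At the transition state of the exo methyl-bearing carbon at oxygen path, C5-C3 and O7-C1 are about equally far along, and the two forming bonds have made 36% of their change in bond order on average at the transition state of the exo methyl-bearing carbon at oxygen path. Its endo counterpart comes with lengths of 2.23 Å for C5-C3 and 2.20 Å for O7-C1 at the transition state of the endo methyl-bearing carbon at oxygen path and a synchronicity of 0.93 at the transition state of the endo methyl-bearing carbon at oxygen path. The two forming bonds have made 35% of their change in bond order on average at the transition state of the endo methyl-bearing carbon at oxygen path. The transition state is early in all four paths.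

What about the far side of these saddle points, the closed rings? In rising order of the reaction energy in electronic energy between the separate, relaxed molecules of the two sides at ωB97M-V/def2-TZVP//B3LYP-D3(BJ)/def2-SVP in the gas phase: the endo methyl-bearing carbon at oxygen path, -38.6 kcal/mol, and the exo methyl-bearing carbon at oxygen path, -38.6 kcal/mol, about the same; the endo methyl-bearing carbon at carbon path, -36.5 kcal/mol, and the exo methyl-bearing carbon at carbon path, -36.5 kcal/mol, about the same.

Back to the barriers, then, and the gaps between them. Across all four paths the calculation has a range of 1.7 kcal/mol between the lowest and the highest value of the barrier in electronic energy above the separated molecules at ωB97M-V/def2-TZVP//B3LYP-D3(BJ)/def2-SVP in the gas phase in the series. Within the oxygen pairing, the barrier in electronic energy above the separated molecules at ωB97M-V/def2-TZVP//B3LYP-D3(BJ)/def2-SVP in the gas phase of the endo methyl-bearing carbon at oxygen path and that of the exo methyl-bearing carbon at oxygen path lie 0.4 kcal/mol apart, which counts as about the same. One comparison remains, between the two endo paths. The barrier in electronic energy above the separated molecules at ωB97M-V/def2-TZVP//B3LYP-D3(BJ)/def2-SVP in the gas phase of the endo methyl-bearing carbon at carbon path and that of the endo methyl-bearing carbon at oxygen path lie 0.1 kcal/mol apart, which counts as about the same. The endo methyl-bearing carbon at oxygen path and the endo methyl-bearing carbon at carbon path lie too close to name a winner.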